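Let us put the step on the board and look at it together: `c1(NC(=O)/C=C/c2ccc(C(C)(C)C)cc2)cc2[n:4]cc(oc2cc1)=O.[CH3:6][Cl:8]>>CC(c1ccc(/C=C/C(=O)Nc2ccc3c([n+:4]([CH3:6])cc(o3)=O)c2)cc1)(C)C.[Cl-:8]`.

On seeing these structures the forecaster thought that N4 would use its in-plane lone pair to attack C6 from behind the carbon-chlorine bond and expel chloride.

As drawn, the step is a halide displacement at carbon by a pyridine-type ring nitrogen.

Let us read the drawing ourselves for a moment. N4 sits in a six-membered ring that also holds a ring oxygen and a carbonyl carbon, and that ring is fused to a benzene ring. The benzene ring carries an amide nitrogen, and from the amide carbonyl a carbon-carbon double bond runs to a second benzene ring with a tert-butyl group on it. On the right of the arrow N4 bears the methyl group and a formal positive charge, and chloride is the anion. N4-C6 forms and C6-Cl8 breaks. We have two neutral partners on the left and a cation and an anion on the right.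

The forecaster reasoned that nothing would ease those developing charges except their mutual attraction and the polarisability of the large cation. It reasoned that this separation of charge would weigh on the barrier. The forecaster judged N4 to be a poor nucleophile. It thought that the ring carbonyl, the ring oxygen and the fused benzene ring would all draw density from N4. The forecaster supposed that the remote tert-butyl group and the long conjugated arm should help somewhat by spreading the positive charge, a mistake as far as conjugation goes, since the arm is attached meta to N4 and the charge cannot be delocalised into it. The forecaster concluded that the weak nitrogen would add to the barrier and the remote groups would take a little off.

What of the two bonds? The forecaster reasoned that costly charge separation would demand a heavily stretched C6-Cl8 at the saddle point. It expected N4-C6 to be long there too, though clearly formed toward its product length.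

Now we turn to the calculation.

The origin of structures and energies is OrbMol v2, a neural network potential.

Values are gas-phase electronic energy, measured from the partners' complex, unless said otherwise.

How high is this step? We write down a barrier of 44.1 kcal/mol. The blind forecast of 32.0 kcal/mol for the barrier was 12.1 kcal/mol too low. The path was followed from a single initial conformer.

And what do the two changing bonds look like at the transition state? GFN2-xTB yielded charges and Wiberg bond orders. The saddle point carries N4-C6 with a bond order of 0.56 in the transition state and C6-Cl8 with a bond order of 0.34.

On the chloride side we have C6-Cl8 of length 1.79 Å at the path's reactant end against a C6-Cl8 distance of 2.40 Å at the saddle point. The guess of 2.42 Å for C6-Cl8 turned out 0.02 Å too long.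

On the nitrogen side the board shows N4-C6 of length 1.81 Å in the transition structure beside an N4-C6 length of 1.48 Å at the product end of the path. The blind forecast of 1.95 Å for N4-C6 at the transition state turned out 0.14 Å too long. The potential stands in for ωB97M-V in def2-TZVPD.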